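Consider the step `Nc1nc(N)nc(N/N=C/c2ccc([CH:3]=[O:1])cc2)n1.[IrH+:7]<-1<-2<-3<-4<-5([N:5](CC[NH2:6]1)S(=O)(C)=O)<-[c-]1([c]2([c]5(C)[c]4(C)[c]31C)C)C>>Nc1nc(N)nc(N/N=C/c2ccc([CH2:3][OH:1])cc2)n1.[Ir+:7]<-1<-2<-3<-45(<-[c]6([c]4([c-]1(C)[c]2([c]63C)C)C)C)[N:5](CC[NH:6]5)S(=O)(C)=O`. Begin at the triazine ring of the organic partner, a six-membered ring whose carbons carry amino groups and the hydrazone chain. Follow that chain through its carbon-nitrogen double bond to the benzene ring, then across the ring to the aldehyde group, where C3 is doubly bonded to O1 and holds one hydrogen. The walk then passes to the second molecule and ends at its metal. Ir7 is bonded to H7, to N5 and to N6. An ethane chain joins N5 to N6 and closes a five-membered ring with Ir7, and H6 sits on N6. At the start Ir7 carries pentamethylcyclopentadienyl and a mesylated ethylenediamine. The step is the reduction of a carbonyl group by an iridium hydride and the amine bound beside it. In the drawing C3-H7 and O1-H6 form while Ir7-H7 and N6-H6 break. Both geometries and energies stem from a neural network potential, OrbMol v2.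

Two questions about the whole system come first: what is its charge, and do the partners part? The whole is neutral, as the charges drawn on the metal and on its ring cancel, and at the start and at the end the two drawn molecules make up one complex.

Next, how far has each travelling hydrogen gone when the system reaches the top? Ir7-H7 runs from 1.58 Å at the outset to 1.81 Å at the top, and N6-H6 passes from 1.02 Å at the outset to 1.22 Å at the top. C3-H7 is 1.26 Å at the top and 1.09 Å at the finish. At the transition state the hydride lies nearer to carbon than to the metal but still bridges both, and the proton is on the move. The angle N6-H6-O1 measures 161° at the top, and no length is given for O1-H6 at the saddle, where the method is less sure. At the finish O1-H6 reads 0.97 Å.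

What happens to the atoms that stay in place? O1-C3 runs from 1.22 Å at the outset to 1.32 Å at the top and to 1.42 Å at the finish. Ir7-N6 is 2.15 Å at the outset, 2.10 Å at the top and 1.94 Å at the finish, and Ir7-N5 is 2.12 Å at the outset, 2.09 Å at the top and 2.04 Å at the finish. OrbMol v2 approximates ωB97M-V/def2-TZVPD; a small network taught at that level on like steps corrected its electronic energies.

What, finally, does the passage cost, and where does it end? Values are gas-phase electronic energy, measured from the first minimum. The path crosses a saddle point 19.0 kcal/mol above the start. A single arrangement and conformer of the partners was followed, and a lower one is not ruled out. The step ends 2.4 kcal/mol above its start, which leaves 16.6 kcal/mol for the reverse step. The electronic energies hold no zero-point energy.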